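How high is the barrier when an aromatic ring must pass through the plane of its neighbour? The estimate starts at the drawing, with the atoms that flank the bond between the rings. The energies and structures were computed with a neural network potential, OrbMol v2. `[CH3:8][c:5]1c2C(C)(C[C@](C)(c2[c:9]([n:2]1-[c:7]1[cH:6]ccc[c:10]1[Cl:4])[CH3:1])C(N)=O)C` is molecule A, a pyrrole ring whose nitrogen N2 carries a chlorinated benzene ring; the far edge of the pyrrole ring is fused to a saturated carbon ring bearing a geminal pair of methyl groups, a further methyl group and a primary amide. `[Cl:11][c:18]1[c:15]([cH:12]c(Oc2ccc(S(=O)(CC)=O)cc2-c2n3c(cnc3)c(n(c2)C)=O)cc1)-[c:16]1[c:13](C)no[c:17]1[CH3:14]` is molecule B, an isoxazole ring joined through C16 to a chlorinated benzene ring, which continues through an ether oxygen to another benzene ring bearing an ethylsulfonyl group and a fused bicyclic lactam.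

In each the step is the passage of two linked aromatic rings through one plane. Alike in both, a chlorinated benzene edge faces an azole ring across the axis. What differs there is the axis itself and the azole: N2-C7 joins a ring nitrogen to a carbon, C15-C16 joins carbon to carbon, and the isoxazole ring holds an oxygen and a nitrogen side by side. Next to the axis of molecule A, C9 bears a methyl group, C5 bears a methyl group, C6 bears a hydrogen and C10 bears a chlorine. In the flat form of molecule A C5 lines up with C6, and C9 with C10. Next to the axis of molecule B, C12 bears a hydrogen, C18 bears a chlorine, C17 bears a methyl group and C13 bears a methyl group. In the isoxazole ring, C13 sits beside the ring nitrogen and C17 beside the ring oxygen. Going through the plane brings C18 of molecule B past C17 and C12 past C13.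

The potential approximates ωB97M-V with def2-TZVPD. The geometry of molecule A comes first. The twist about N2-C7 of molecule A reads 14° at the saddle, against about 85° in the form it leaves and about 85° in the form it reaches. The torsion C5-N2-C7-C10 of molecule A measures -174° in the transition state. The labels H8 and H1 sit on the methyl groups of the pyrrole ring, and H6 sits on the benzene ring. On the edge where C5 of molecule A faces C6, the closest contact at the transition state is H8···H6 at 1.92 Å. Where C9 of molecule A passes C10, H1···Cl4 closes to 2.57 Å at the saddle point. N2-C7 of molecule A goes from 1.42 Å in the form it leaves to 1.43 Å at the saddle and to 1.42 Å in the form it reaches. The angle N2-C7-C10 of molecule A moves from 121° through 129° in the transition state to 121°. Molecule B follows, with H14 on the methyl group at C17. The twist about C15-C16 of molecule B reads 2° in the transition state, against about 55° in the form it leaves and about 60° in the form it reaches. At the saddle point, where C18 of molecule B meets C17, Cl11···H14 is down to 2.66 Å.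

Counting starts at the first minimum, with gas-phase electronic energy. For the passage through the plane, the computation gives a barrier of 35.9 kcal/mol for molecule A and a barrier of 12.3 kcal/mol for molecule B. Each barrier comes from one starting conformer only. End minus start of molecule A is 0.7 kcal/mol, too little to call one the lower. The step of molecule B ends 1.4 kcal/mol above its start. A single saddle point was computed per molecule, and others may exist. Set side by side, these energies belong to an axis from a pyrrole nitrogen in the first drawing and an axis between carbon atoms in the other. Molecule B passes over a barrier 23.6 kcal/mol lower than that of molecule A. Beyond the axis, molecule A holds its amide on the saturated ring, and molecule B holds its ether link, its sulfonyl group and its lactam. The molecules differ in more than the groups next to the axis.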